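`CC[CH:5]=[N+:9]=[N-:7].NC(=O)[CH:8]=[CH2:1]`

The ring in which the bonds change has five atoms at the saddle point, C5, N9, N7, C8 and C1, and it belongs to this reaction: `CC[CH:5]=[N+:9]=[N-:7].NC(=O)[CH:8]=[CH2:1]>>CC[C@@H:5]1[N:9]=[N:7][C@@H:8](C(N)=O)[CH2:1]1`. Reading a scheme like this, I check three things: what joins what, what leaves, and where the groups land. On the left stand two small molecules. One is diazopropane, where C5 holds an ethyl group and one hydrogen and is joined by a double bond to N9, which is joined by a double bond to N7. As drawn, N9 carries the plus charge and N7 the minus charge. The other is acrylamide, where C1 is the bare methylene end of the alkene and C8 is the alkene carbon holding the amide group. On the right stands a single molecule with a five-membered ring. Going round that ring, C5 is joined to N9, N9 to N7, N7 to C8, C8 to C1, and C1 back to C5. So what joins what is plain: two bonds form, one from each end of the chain C5, N9, N7 to one alkene carbon. C5 goes to the methylene end, and N7 goes to the carbon with the amide. Nothing leaves: both nitrogens stay in the ring, joined by a double bond as drawn. As for the groups, the ethyl group stands on the ring carbon next to N9 and the amide group on the ring carbon next to N7, with the methylene C1 between these two carbons. Both of these carbons, C5 and C8, now carry four single bonds and are drawn as stereocentres. The amide group itself takes no part in the bond changes. In the transition state on the way to this ring, the amide carbonyl group is s-cis to the reacting double bond beside it. How high is the pass?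

Energies are electronic, at B3LYP-D3(BJ)/def2-SVP; the barrier is counted from the complex of the two partners; each number in a solvent rests on single points at the gas-phase geometries and is set against the gas phase; 0.5 kcal/mol or less counts as about the same. The calculation gives a barrier of 10.5 kcal/mol in the gas phase. The conductor-like model lowers the barrier by 1.4 kcal/mol in acetonitrile and lowers it by 0.7 kcal/mol in toluene. SMD lowers the barrier by 1.2 kcal/mol in acetonitrile and lowers it by 0.5 kcal/mol in toluene: the second counts as about the same as in the gas phase. The conductor-like model and SMD lie within 0.5 kcal/mol of each other in the barrier, for each solvent. By charge is meant the IAO charge. The labelled atoms are C5, the diazo carbon, N9 and N7, its two nitrogens, C8, the alkene carbon with the amide group, and C1, the methylene end: C5-C1 and N7-C8 form, C5-N9 and C1-C8 each drop to a single bond, and N9-N7 is drawn double on both sides of the arrow. The labelled atoms bear 0.22 e less charge, whatever its sign, at the transition state than at the reactant end of the path. Of every 100 steps computed alike whose labelled atoms bear over 0.10 e less charge, signs aside, at the transition state, acetonitrile in the conductor-like model lowers the barrier in 31, leaves it about the same in 37 and raises it in 32: this step is one of the 31 with the lower barrier; in SMD acetonitrile lowers this step's barrier.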